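Question: in `O=C1/C(=C/c2ccc(Cl)cc2Cl)SC(=S)N1CC[C:1](=O)[O-:8].C=C[CH2:5][Br:3]>>C=C[CH2:5][O:8][C:1](=O)CCN1C(=O)/C(=C/c2ccc(Cl)cc2Cl)SC1=S.[Br-:3]`, how far apart are O8, C5 and Br3 at the transition state, and how high is the barrier?

As drawn, from left to right, this step is a displacement of halide from an alkyl halide by a carboxylate.

Start with the drawn structures. In the substrate, O8 is the negatively charged oxygen of the carboxylate group, and C1 carries it together with a second oxygen. Two methylene groups link C1 to a ring nitrogen. That nitrogen belongs to a five-membered ring that also holds one sulfur atom, a carbonyl group and a thiocarbonyl group, and a dichlorophenyl group stands on the double bond outside the ring. In the allyl bromide, C5 is a methylene carbon that bears Br3 and sits next to the carbon-carbon double bond. One bond must form, O8-C5, and one must break, C5-Br3. The product holds O8 between C1 and C5, and bromide stands apart as an anion.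

What are the lengths of these two bonds? The allyl bromide has C5-Br3 measuring 1.98 Å at the reactant end of the path. The optimised saddle point has lengths of 2.08 Å for O8-C5 and 2.46 Å for C5-Br3 at the transition state. Beside these stands O8-C5 measuring 1.46 Å at the product end of the path.

Which angle do the three atoms make? The calculation finds an angle O8-C5-Br3 of 166° at the transition state.

How far have the bonds changed at the saddle point? For this question, note that the bond orders are of Wiberg's kind from GFN2-xTB and the charges are GFN2-xTB charges, on the potential's geometries. The structure carries a bond order of 0.27 for O8-C5 at the transition state and a bond order of 0.49 for C5-Br3. The carboxylate group contributes a bond order of 1.44 for C1-O8.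

Which partner gives electrons? In the calculation, the substrate has given up charge at the transition state, and the allyl bromide has taken up charge at the transition state.

How high is the barrier? Behind the numbers is a neural network potential, OrbMol v2, built to match ωB97M-V/def2-TZVPD; only one starting conformer was followed. For the energy, what follows is free energy (low modes after Grimme, 1 atm) from OrbMol v2 in the gas phase, with each barrier counted from the complex of the two partners, wherever nothing else is named. The step has a 15.5 kcal/mol barrier.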